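The problem as it is set: an enamine and formamide join to give an oxetane, `C[C:7](C)=[CH:8]N.N[CH:3]=[O:9]>>C[C:7]1(C)[O:9][CH:3](N)[CH:8]1N`. How high is the barrier, and what is the reaction energy? Bond orders (Wiberg, IAO basis) and IAO charges are ours, at B3LYP-D3(BJ)/def2-SVP on the geometries of the RGD1 data set. The saddle point and the energies are that set's own: electronic energies at B3LYP-D3/TZVP in the gas phase, each side as the set optimised it, each molecule on its own. The set assigned the saddle point to this reaction with a trained classifier, and it reports no path followed from it at a DFT level.

Begin with the drawn structures. The reactants are `C[C:7](C)=[CH:8]N` and `N[CH:3]=[O:9]`, and the product `C[C:7]1(C)[O:9][CH:3](N)[CH:8]1N` holds a ring of four atoms. C8 carries an amino group and C7 two methyl groups. C3 carries the other amino group. Two new bonds form, C8-C3 and C7-O9. C7-C8 drops to a single bond, and C3-O9 drops to a single bond. At the saddle point the reacting atoms form a ring of four atoms.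

What would one expect with no computer at hand? The forecaster reasoned, mistakenly, that the amino group pushes electron density onto C8 and makes it the nucleophile; in an enamine the nucleophilic carbon is the one further from the nitrogen, here C7. From that mistaken premise, it reasoned that the methyl groups would steady a partial positive charge on C7. The forecaster thought the amide nitrogen makes C3 a reluctant electrophile, which should add to the barrier. The small ring was expected to add cost too. The forecaster reasoned that nothing around the molecules would steady the separated charge. For the geometry, the forecaster pictured a partly made carbon-carbon contact of a usual kind for such a pair. The oxygen was expected to stand further off from C7.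

Now the height of the climb. The calculation finds a 58.6 kcal/mol barrier above the separate reactants. The blind forecast of 39.0 kcal/mol for the barrier lies 19.6 kcal/mol under the calculated value.

For the balance between the two sides, the same energies give a reaction energy that comes to 11.6 kcal/mol. The way back to the reactants has a reverse barrier above the product that comes to 47.1 kcal/mol.

How close have the bonding atoms come? The optimised saddle point shows C8-C3 at 1.91 Å and C7-O9 at 2.06 Å at the transition state. On the carbon-carbon contact: the forecast of 2.05 Å for C8-C3 is 0.14 Å longer than the calculated value and counts as a hit. The forecast of 2.25 Å for C7-O9 is 0.19 Å longer than the calculated value. The bond orders speak to the same two contacts: the bond order of C7-O9 at the transition state, 0.30, is smaller than that of C8-C3, 0.50.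

Answer: a barrier of 58.6 kcal/mol above the separate reactants at B3LYP-D3/TZVP; a reaction energy of 11.6 kcal/mol at B3LYP-D3/TZVP.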